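In the diene `[CH2:2]=[CH:6][C:4](=[CH2:1])F` the fluorine sits on C4, an inner carbon, while the two ends, C1 and C2, are plain methylene groups and C6 carries one hydrogen. In the alkene `[CH2:3]=[C:8](CO)C(=O)OC` the carbon C8 bears both the methyl ester group and the hydroxymethyl group, and C3 is an unsubstituted methylene end. The labelled reaction is `F[C:4]([CH:6]=[CH2:2])=[CH2:1].COC(=O)[C:8](CO)=[CH2:3]>>COC(=O)[C@@:8]1(CO)[CH2:1][C:4](F)=[CH:6][CH2:2][CH2:3]1`. Two bonds form, C2-C3 and C1-C8. C6-C4 rises to a double bond, and each of C2-C6, C4-C1 and C3-C8 drops to a single bond. The product `COC(=O)[C@:8]1(CO)[CH2:3][CH2:2][CH:6]=[C:4](F)[CH2:1]1` is a cyclohexene in which C8 has four carbon neighbours. At the transition state the reacting atoms form a ring of six atoms, with the diene s-cis and the approach endo. How high does this one saddle point lie, and how does the answer depend on the kind of energy that is quoted? A convention comes before any number: energies are given in electronic energy at ωB97M-V/def2-TZVP//B3LYP-D3(BJ)/def2-SVP in the gas phase, unless something else is named, and a barrier is counted from the separated molecules. For the bare climb the calculation finds a barrier of 19.2 kcal/mol in electronic energy above the separated molecules at ωB97M-V/def2-TZVP//B3LYP-D3(BJ)/def2-SVP in the gas phase. The vibrational ground state enters next: going from electronic energy to electronic energy with zero-point energy at B3LYP-D3(BJ)/def2-SVP in the gas phase raises the barrier, counted from the separated molecules, by 1.4 kcal/mol. The corresponding figure is a barrier of 20.7 kcal/mol in electronic energy with zero-point energy above the separated molecules at ωB97M-V/def2-TZVP//B3LYP-D3(BJ)/def2-SVP in the gas phase. With thermal terms, going from electronic energy to enthalpy at B3LYP-D3(BJ)/def2-SVP in the gas phase moves the barrier, counted from the separated molecules, by 0.7 kcal/mol, which counts as about the same. The step to free energy is a different matter: going from electronic energy to free energy (harmonic, 1 atm) at B3LYP-D3(BJ)/def2-SVP in the gas phase raises the barrier, counted from the separated molecules, by 15.2 kcal/mol. The same saddle point then stands at a barrier of 34.4 kcal/mol in free energy (harmonic, 1 atm) above the separated molecules at ωB97M-V/def2-TZVP//B3LYP-D3(BJ)/def2-SVP in the gas phase. When the low modes are treated after Grimme, the computed value is a barrier of 34.8 kcal/mol in free energy (low modes after Grimme, 1 atm) above the separated molecules at ωB97M-V/def2-TZVP//B3LYP-D3(BJ)/def2-SVP in the gas phase. The standard state of a free energy for dissolved species is a concentration of one mole per litre for each species, in place of the pressure of one atmosphere used for a gas. On that reference, going from electronic energy to free energy (harmonic, 1 M) at B3LYP-D3(BJ)/def2-SVP in the gas phase raises the barrier, counted from the separated molecules, by 13.3 kcal/mol. The harmonic treatment yields a barrier of 32.5 kcal/mol in free energy (harmonic, 1 M) above the separated molecules at ωB97M-V/def2-TZVP//B3LYP-D3(BJ)/def2-SVP in the gas phase. With both changes applied, the optimised structures give a barrier of 32.9 kcal/mol in free energy (low modes after Grimme, 1 M) above the separated molecules at ωB97M-V/def2-TZVP//B3LYP-D3(BJ)/def2-SVP in the gas phase.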